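I start with the drawing: `CC[N+:7](=[CH2:3])[O-:9].FC(F)[C:6]1=[CH:1]CCC1>>CC[N:7]1[CH2:3][C@@:6]2(C(F)F)CCC[C@H:1]2[O:9]1`. C6 carries the difluoromethyl group. C1, across the double bond, carries one hydrogen. That double bond sits in a five-membered ring. C3 is a methylene end on N7. N7 also holds the ethyl group and O9. Two bonds form: C3-C6 and O9-C1. C3-N7 drops to a single bond. C6-C1 drops to a single bond. A new five-membered ring closes through N7, C3, C6, C1 and O9.

The step drawn here, read from left to right, is a 1,3-dipolar cycloaddition of a nitrone to an alkene. The group on the reacting carbon of the ring sits under the dipole's middle atom, and the ring that holds the reacting double bond points away from that atom.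

What should this step cost? The forecaster reasoned that the open methylene end made the dipole reactive. It expected the difluoromethyl group to help the main orbital interaction a little. The forecaster judged that a new quaternary centre at C6 would cost activation energy. And what should the step release? The forecaster reasoned that trading two pi bonds for two new single bonds would release plenty of energy. It expected the fused bicyclic product and its quaternary centre to give some of that back.

Now I commit to numbers. One convention comes first: unless the sentence names something else, read every energy as electronic energy at ωB97M-V/def2-TZVP on geometries from B3LYP-D3(BJ)/def2-SVP in the gas phase and every barrier as measured from the separated molecules. For this step the calculation has a barrier of 8.0 kcal/mol at ωB97M-V/def2-TZVP//B3LYP-D3(BJ)/def2-SVP in the gas phase, in electronic energy, above the separated molecules. The blind forecast of 16.0 kcal/mol for the barrier in electronic energy above the separated molecules at ωB97M-V/def2-TZVP//B3LYP-D3(BJ)/def2-SVP in the gas phase was 8.0 kcal/mol too high.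

That figure is bare electronic energy. I add the other terms one at a time. With zero-point energy in, the saddle point stands at a barrier of 9.5 kcal/mol at ωB97M-V/def2-TZVP//B3LYP-D3(BJ)/def2-SVP in the gas phase, in electronic energy with zero-point energy, above the separated molecules. The enthalpy of activation is the heat content of the saddle point minus that of the starting molecules, with zero-point and thermal energy of motion included. Here I write down a barrier of 8.8 kcal/mol at ωB97M-V/def2-TZVP//B3LYP-D3(BJ)/def2-SVP in the gas phase, in enthalpy, above the separated molecules. Free energy is the next kind. For it I take a barrier of 23.4 kcal/mol at ωB97M-V/def2-TZVP//B3LYP-D3(BJ)/def2-SVP in the gas phase, in free energy (harmonic, 1 atm), above the separated molecules. Then the low modes. The treatment after Grimme brings a barrier of 23.6 kcal/mol at ωB97M-V/def2-TZVP//B3LYP-D3(BJ)/def2-SVP in the gas phase, in free energy (low modes after Grimme, 1 atm), above the separated molecules. Then the standard state. The same saddle point now comes to a barrier of 21.7 kcal/mol at ωB97M-V/def2-TZVP//B3LYP-D3(BJ)/def2-SVP in the gas phase, in free energy (low modes after Grimme, 1 M), above the separated molecules.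

Now the zero of the count. Everything so far started from the separated molecules. The two partners also form a complex, and that minimum is a start of its own. From that complex I write a barrier of 14.9 kcal/mol at ωB97M-V/def2-TZVP//B3LYP-D3(BJ)/def2-SVP in the gas phase, in electronic energy, above the complex of the two partners. The same zero in free energy brings a barrier of 17.2 kcal/mol at ωB97M-V/def2-TZVP//B3LYP-D3(BJ)/def2-SVP in the gas phase, in free energy (low modes after Grimme, 1 M), above the complex of the two partners.

How far apart do the two zeros lie? Counted from the complex of the two partners the barrier in electronic energy at B3LYP-D3(BJ)/def2-SVP in the gas phase is 10.4 kcal/mol higher than counted from the separated molecules. The depth of the complex is no sharp number here: in a double-zeta basis close partners borrow each other's basis functions, and that lowers both the complex and the transition state by a few kcal/mol against the separated molecules.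

Where does the step lead? The path ends on a reaction energy of -30.8 kcal/mol at ωB97M-V/def2-TZVP//B3LYP-D3(BJ)/def2-SVP in the gas phase, in electronic energy, between the minima at the two ends of the path. I also note a reaction energy of -24.6 kcal/mol at B3LYP-D3(BJ)/def2-SVP in the gas phase, in electronic energy, between the minima at the two ends of the path. The relaxed molecules give a reaction energy of -38.5 kcal/mol at ωB97M-V/def2-TZVP//B3LYP-D3(BJ)/def2-SVP in the gas phase, in electronic energy, between the separate, relaxed molecules of the two sides. The blind forecast of -24.0 kcal/mol for the reaction energy in electronic energy between the separate, relaxed molecules of the two sides at ωB97M-V/def2-TZVP//B3LYP-D3(BJ)/def2-SVP in the gas phase was 14.5 kcal/mol too high.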